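`Cl[C:3]1=[CH:1]C[CH:5]=[CH:4]1.CCC(=O)/[CH:6]=[CH:7]\C`

The ring of atoms in which the bonds change has six members, C1, C3, C4, C5, C7 and C6, and it can be read straight off `Cl[C:3]1=[CH:1]C[CH:5]=[CH:4]1.CCC(=O)/[CH:6]=[CH:7]\C>>CCC(=O)[C@H:6]1[C@H:1]2C[C@H:5]([CH:4]=[C:3]2Cl)[C@H:7]1C`. As drawn, from left to right, this step is a Diels-Alder reaction. C1-C6 forms and C5-C7 forms; these are the two new bonds. C1-C3 drops to a single bond, C4-C5 drops to a single bond, C6-C7 drops to a single bond, and C3-C4 rises to a double bond. The chlorine stays on C3, the propanoyl group on C6 and the methyl group on C7. The transition state in these notes is exo, with the propanoyl carbonyl group s-cis to the reacting C6-C7 double bond.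

Note to self: one saddle point, several numbers that all get called the barrier. How high is it? In which kind of energy? Counted from where?

For a start, the level is ωB97M-V/def2-TZVP//B3LYP-D3(BJ)/def2-SVP in the gas phase, the energies are given in electronic energy and a barrier is counted from the separated molecules, unless something else is named. In the calculation the step has a barrier that comes to 15.4 kcal/mol above the separated molecules, in electronic energy at ωB97M-V/def2-TZVP//B3LYP-D3(BJ)/def2-SVP in the gas phase.

Now the kinds of energy, one at a time, starting from this bare electronic number. Zero-point energy is the vibrational energy that a molecule keeps even in its lowest vibrational state. With that term in, the step shows a barrier that comes to 17.6 kcal/mol above the separated molecules, in electronic energy with zero-point energy at ωB97M-V/def2-TZVP//B3LYP-D3(BJ)/def2-SVP in the gas phase. Enthalpy is the next kind, and it comes with a barrier that comes to 16.9 kcal/mol above the separated molecules, in enthalpy at ωB97M-V/def2-TZVP//B3LYP-D3(BJ)/def2-SVP in the gas phase. Free energy in the harmonic treatment brings a barrier that comes to 31.1 kcal/mol above the separated molecules, in free energy (harmonic, 1 atm) at ωB97M-V/def2-TZVP//B3LYP-D3(BJ)/def2-SVP in the gas phase. The treatment of low modes is the next switch, and it brings a barrier that comes to 31.7 kcal/mol above the separated molecules, in free energy (low modes after Grimme, 1 atm) at ωB97M-V/def2-TZVP//B3LYP-D3(BJ)/def2-SVP in the gas phase. The last switch is the standard state, which brings a barrier that comes to 29.8 kcal/mol above the separated molecules, in free energy (low modes after Grimme, 1 M) at ωB97M-V/def2-TZVP//B3LYP-D3(BJ)/def2-SVP in the gas phase. For the harmonic treatment the same switch brings a barrier that comes to 29.2 kcal/mol above the separated molecules, in free energy (harmonic, 1 M) at ωB97M-V/def2-TZVP//B3LYP-D3(BJ)/def2-SVP in the gas phase.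

All of these start from the separated molecules. The two partners also form a complex, and that minimum at the reactant end of the path is a zero of its own. Counted from there, the step has a barrier that comes to 20.7 kcal/mol above the complex of the two partners, in electronic energy at ωB97M-V/def2-TZVP//B3LYP-D3(BJ)/def2-SVP in the gas phase. From the same complex, the last free-energy treatment of the walk carries a barrier that comes to 23.5 kcal/mol above the complex of the two partners, in free energy (low modes after Grimme, 1 M) at ωB97M-V/def2-TZVP//B3LYP-D3(BJ)/def2-SVP in the gas phase.

How far apart do the two zeros lie? Counted from the complex of the two partners the barrier in electronic energy at B3LYP-D3(BJ)/def2-SVP in the gas phase is 7.6 kcal/mol higher than counted from the separated molecules. Keep basis-set superposition in mind: with a double-zeta basis, partners that sit close use each other's basis functions, so the complex and the saddle point both come out a few kcal/mol too low relative to the separated molecules.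

Where does the step lead? It ends with a -16.8 kcal/mol reaction energy between the minima at the two ends of the path, in electronic energy at B3LYP-D3(BJ)/def2-SVP in the gas phase. The step also has a -22.6 kcal/mol reaction energy between the minima at the two ends of the path, in electronic energy at ωB97M-V/def2-TZVP//B3LYP-D3(BJ)/def2-SVP in the gas phase.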